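`C/[C:9](=[CH:7]/[C:6](c1cccc(C(F)(F)F)c1)=[O:2])[O:8][SiH3:4]`

How high is the barrier for the shift of the silyl group from O8 to O2, and how far does that number differ from one level of theory to the next? The bond O2-Si4 has to form and the bond O8-Si4 has to break. The reaction as drawn is `C/[C:9](=[CH:7]/[C:6](c1cccc(C(F)(F)F)c1)=[O:2])[O:8][SiH3:4]>>C[C:9](/[CH:7]=[C:6](/c1cccc(C(F)(F)F)c1)[O:2][SiH3:4])=[O:8]`. The step drawn here, read from left to right, is a 1,5-shift of a silyl group between the two oxygens of a silyl enol ether of a 1,3-dicarbonyl compound.

Reading the structures, O8, C9, C7, C6 and O2 make a chain of five atoms, and Si4 stands on one end of that chain on the left and on the other end on the right. On the left, O2 is a carbonyl oxygen on C6, the carbon that bears the benzene ring with its trifluoromethyl group, while C9 carries the methyl group and O8. On the right, O8 is the carbonyl oxygen on C9. The drawing also redistributes the bonds in the chain: C6-C7 rises to a double bond, C9-O8 rises to a double bond, O2-C6 drops to a single bond and C7-C9 drops to a single bond. The ring and the methyl group stay on their carbons. The two ends are different isomers, so the reaction energy between them is an open question as well as the barrier.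

The saddle point and the minima on both sides were optimised at B3LYP-D3(BJ)/def2-SVP in the gas phase. Every other level here is a single point on those structures. What does each level give, and how far does it stand from the level of the geometry?

Unless something else is named, an energy here is an electronic energy at B3LYP-D3(BJ)/def2-SVP in the gas phase, and a barrier is counted from the minimum at the reactant end of the path. For the passage of Si4 from O8 to O2, the calculation finds a barrier in electronic energy above the minimum at the reactant end of the path at B3LYP-D3(BJ)/def2-SVP in the gas phase that comes to 4.7 kcal/mol. The two isomers are separated by a 0.5 kcal/mol reaction energy in electronic energy between the minima at the two ends of the path at B3LYP-D3(BJ)/def2-SVP in the gas phase.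

Start with B3LYP/6-31G(d). Here the step has a barrier in electronic energy above the minimum at the reactant end of the path at B3LYP/6-31G(d)//B3LYP-D3(BJ)/def2-SVP in the gas phase that comes to 4.3 kcal/mol. Its two ends are separated by a 0.8 kcal/mol reaction energy in electronic energy between the minima at the two ends of the path at B3LYP/6-31G(d)//B3LYP-D3(BJ)/def2-SVP in the gas phase. And the shift? Going from B3LYP-D3(BJ)/def2-SVP to B3LYP/6-31G(d)//B3LYP-D3(BJ)/def2-SVP, in electronic energy in the gas phase, moves the barrier, counted from the minimum at the reactant end of the path, by 0.4 kcal/mol, which counts as about the same.

The next level keeps that basis set and changes the functional. The single points yield a barrier in electronic energy above the minimum at the reactant end of the path at M06-2X/6-31G(d)//B3LYP-D3(BJ)/def2-SVP in the gas phase that comes to 4.4 kcal/mol. For the two ends they yield a 0.3 kcal/mol reaction energy in electronic energy between the minima at the two ends of the path at M06-2X/6-31G(d)//B3LYP-D3(BJ)/def2-SVP in the gas phase. Going from B3LYP-D3(BJ)/def2-SVP to M06-2X/6-31G(d)//B3LYP-D3(BJ)/def2-SVP, in electronic energy in the gas phase, moves the barrier, counted from the minimum at the reactant end of the path, by 0.3 kcal/mol, which counts as about the same.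

The remaining level keeps that functional and changes the basis set. Its single points come to a barrier in electronic energy above the minimum at the reactant end of the path at M06-2X/def2-TZVP//B3LYP-D3(BJ)/def2-SVP in the gas phase that comes to 5.2 kcal/mol. Between the isomers they place a 0.2 kcal/mol reaction energy in electronic energy between the minima at the two ends of the path at M06-2X/def2-TZVP//B3LYP-D3(BJ)/def2-SVP in the gas phase. Going from B3LYP-D3(BJ)/def2-SVP to M06-2X/def2-TZVP//B3LYP-D3(BJ)/def2-SVP, in electronic energy in the gas phase, moves the barrier, counted from the minimum at the reactant end of the path, by 0.5 kcal/mol, which counts as about the same.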